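The alkyne `[CH:7]#[C:9]C(C)(C)[N+](=O)[O-]` ends in C7, which carries one hydrogen. Its other alkyne carbon, C9, is joined to a carbon that bears two methyl groups and a nitro group. The partner `[BH:1]1OCCO1` is a five-membered ring of boron, two oxygens and two methylene carbons, and B1 holds the two ring oxygens and H1.

The reaction as drawn is `CC(C)([N+](=O)[O-])[C:9]#[CH:7].C1CO[BH:1]O1>>CC(C)([N+](=O)[O-])/[CH:9]=[CH:7]/[B:1]1OCCO1`.

The step drawn here, read from left to right, is a hydroboration of an alkyne by a free monomeric borane, boron and hydrogen adding to one side over four centres.

Which bonds change? Reading the two sides against each other, C7-B1 forms and C9-H1 forms, and B1-H1 breaks. C7-C9 is drawn triple on the left and double on the right. Boron ends up on C7, the carbon that carried one hydrogen, and H1 ends up on C9, next to the carbon with the nitro group. The nitro group and both methyl groups keep their bonds.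

Where does the energy of this step come from, and at which level? The saddle point and the minima on both sides were optimised at B3LYP-D3(BJ)/def2-SVP, in the gas phase. Each further level named here is a single point on those geometries. Unless something else is named, barriers are counted from the separated molecules and given in electronic energy, in the gas phase, at B3LYP-D3(BJ)/def2-SVP.

How far does the barrier differ from level to level? Begin with a change of basis set alone. For that change, the calculation finds that going from B3LYP-D3(BJ)/def2-SVP to B3LYP-D3(BJ)/6-31G(d)//B3LYP-D3(BJ)/def2-SVP, in electronic energy in the gas phase, raises the barrier, counted from the separated molecules, by 2.2 kcal/mol.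

What of the two remaining levels, which share a basis set and differ in functional? Taking the pair in turn, going from B3LYP-D3(BJ)/def2-SVP to ωB97M-V/def2-TZVP//B3LYP-D3(BJ)/def2-SVP, in electronic energy in the gas phase, raises the barrier, counted from the separated molecules, by 1.7 kcal/mol. For the second of the pair, going from B3LYP-D3(BJ)/def2-SVP to ωB97X-D/def2-TZVP//B3LYP-D3(BJ)/def2-SVP, in electronic energy in the gas phase, raises the barrier, counted from the separated molecules, by 2.3 kcal/mol.

How high, then, is the barrier at each level? The geometry's own level has a barrier that comes to 32.6 kcal/mol in electronic energy above the separated molecules at B3LYP-D3(BJ)/def2-SVP in the gas phase. With the change of basis set comes a barrier that comes to 34.8 kcal/mol in electronic energy above the separated molecules at B3LYP-D3(BJ)/6-31G(d)//B3LYP-D3(BJ)/def2-SVP in the gas phase. The first of the remaining pair carries a barrier that comes to 34.3 kcal/mol in electronic energy above the separated molecules at ωB97M-V/def2-TZVP//B3LYP-D3(BJ)/def2-SVP in the gas phase. The second has a barrier that comes to 34.9 kcal/mol in electronic energy above the separated molecules at ωB97X-D/def2-TZVP//B3LYP-D3(BJ)/def2-SVP in the gas phase.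

What about the other end of the step, the product `CC(C)(/C=C/B1OCCO1)[N+](=O)[O-]` set against the two starting molecules? Taken in the same order of levels, the computed energy starts with a reaction energy that comes to -55.4 kcal/mol in electronic energy between the separate, relaxed molecules of the two sides at B3LYP-D3(BJ)/def2-SVP in the gas phase. Next stands a reaction energy that comes to -55.0 kcal/mol in electronic energy between the separate, relaxed molecules of the two sides at B3LYP-D3(BJ)/6-31G(d)//B3LYP-D3(BJ)/def2-SVP in the gas phase. After it comes a reaction energy that comes to -52.4 kcal/mol in electronic energy between the separate, relaxed molecules of the two sides at ωB97M-V/def2-TZVP//B3LYP-D3(BJ)/def2-SVP in the gas phase. The last level of the pair has a reaction energy that comes to -53.1 kcal/mol in electronic energy between the separate, relaxed molecules of the two sides at ωB97X-D/def2-TZVP//B3LYP-D3(BJ)/def2-SVP in the gas phase.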